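Look at what the forecaster had in front of it. It could see the structures, the bonds that change, the level and the medium. It could see no number of the calculation, so you should read what comes next as reasoning from drawings alone. Here is the step as it saw it: `O=c1o[cH:5][cH:2][cH:8][c:9]1F.C[C:7]#[C:3]Br>>C[C:7]1=[C:3](Br)[C@@H:5]2OC(=O)[C@@:9]1(F)[CH:8]=[CH:2]2`. The step drawn here, read from left to right, is a Diels-Alder reaction of a 2-pyrone with an alkyne. Partner A is `O=c1o[cH:5][cH:2][cH:8][c:9]1F`, which bears C2, C5, C8 and C9, and partner B is `C[C:7]#[C:3]Br`, which bears C3 and C7.

Read the drawing with me. C5 sits next to the ring oxygen. C9 carries the fluorine and is bonded to the carbonyl carbon. On the other molecule, C3 carries the bromine and C7 carries the methyl group. Two bonds form, C5-C3 and C9-C7. The product is a bridged lactone with C8-C2 drawn as a double bond, and C7-C3 is drawn double where it was triple.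

What did the forecaster make of this? The forecaster reasoned that partner A must give up the stabilization of its ring and that partner B is only weakly activated. It expected the barrier to carry both of those costs.

And the two new bonds? The forecaster argued, mistakenly, that the ring oxygen pushes electron density toward C5 and makes that end the nucleophilic one; that oxygen in fact pushes π density toward C2 and C9, and C5 is the electrophilic end. It reasoned that the bromine makes C3 somewhat electrophilic. C5-C3 should therefore be the shorter forming bond. On the same mistaken view of the ring's polarity, the forecaster judged C9 the more electron-poor end, and it expected C9-C7 to stay longer because C9 must pyramidalize against the carbonyl.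

And the look of the saddle? The forecaster reasoned that the energy of the reaction would come out only as the new ring closes. It pictured two planar pieces still approaching at the saddle. It concluded that the transition state would be central.

Now to the calculation. What sort of saddle do you get? The optimised structure has a single imaginary frequency of 452i cm-1, and the path runs in one stage. Look at the fluorine end: the saddle point has C9-C7 measuring 2.43 Å at the transition state. The forecast of 2.32 Å for C9-C7 is 0.11 Å shorter than the calculated value and counts as a hit. At the oxygen end you read C5-C3 measuring 2.13 Å. The forecast of 2.20 Å for C5-C3 is 0.07 Å longer than the calculated value and counts as a hit. For scale, the product side of the path has C9-C7 measuring 1.54 Å at the product end of the path and C5-C3 measuring 1.52 Å.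

How high is the pass? Barriers are counted from the separated molecules; unless something else is named they are given in electronic energy, in the gas phase, at ωB97M-V/def2-TZVP//B3LYP-D3(BJ)/def2-SVP. Hold a 15.7 kcal/mol barrier in electronic energy above the separated molecules at B3LYP-D3(BJ)/def2-SVP in the gas phase in mind for a moment. The convention just named brings you to a 20.7 kcal/mol barrier in electronic energy above the separated molecules at ωB97M-V/def2-TZVP//B3LYP-D3(BJ)/def2-SVP in the gas phase. The blind forecast of 28.0 kcal/mol for the barrier in electronic energy above the separated molecules at ωB97M-V/def2-TZVP//B3LYP-D3(BJ)/def2-SVP in the gas phase lies 7.3 kcal/mol over the calculated value.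

What is the climb made of? The electronic distortion energy of partner A at B3LYP-D3(BJ)/def2-SVP in the gas phase, 17.4 kcal/mol, is larger than that of partner B, 15.5 kcal/mol. Against those costs stands an electronic interaction energy of -17.1 kcal/mol between the two distorted partners at the transition state at B3LYP-D3(BJ)/def2-SVP in the gas phase. And beyond the pass? Across the whole step you have a reaction energy in electronic energy between the separate, relaxed molecules of the two sides at ωB97M-V/def2-TZVP//B3LYP-D3(BJ)/def2-SVP in the gas phase that comes to -45.7 kcal/mol. Which frontier orbitals face each other across the narrowest gap? The gap from the HOMO of partner B to the LUMO of partner A at B3LYP-D3(BJ)/def2-SVP, 4.9 eV, is smaller than the gap from the HOMO of partner A to the LUMO of partner B at B3LYP-D3(BJ)/def2-SVP, 7.1 eV.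

One convention for the remaining question: by bond order is meant the Wiberg bond order in the IAO basis, by charge the IAO charge, at B3LYP-D3(BJ)/def2-SVP. Across the two forming bonds you read a C9-C7 bond order of 0.23 at the transition state and a C5-C3 bond order of 0.37. The old triple bond of partner B shows a C7-C3 bond order of 2.38. The ring of partner A shows a C8-C2 bond order of 1.43, a C9-C8 bond order of 1.40 and a C2-C5 bond order of 1.36. How far have the two new bonds come? C9-C7 stands at 24% of its change in bond order, and C5-C3 stands at 38% of its change in bond order. The two forming bonds have made 31% of their change in bond order on average, with a synchronicity of 0.78 at the transition state. The blind forecast that the transition state would be central does not hold: this is an early transition state.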